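Start with the groups around the reacting atoms in this reaction: `CC(=O)OCC[S:8][O:3][CH2:2][C:5]#[CH:1]>>CC(=O)OCC[S@:8]([CH:1]=[C:5]=[CH2:2])=[O:3]`. The step drawn here, read from left to right, is a [2,3]-sigmatropic rearrangement of a propargylic sulfenate to an allenyl sulfoxide.

On the left stands `CC(=O)OCC[S:8][O:3][CH2:2][C:5]#[CH:1]`. Sulfur S8 has two neighbours: O3 and a two-carbon chain whose far end carries an acetate ester through the ester oxygen. That chain, out to the methyl group of the acetate, is the same on both sides of the arrow. O3 has S8 on one side and the methylene carbon C2 on the other. C2 bears two hydrogens and is bonded to C5, the inner carbon of a carbon-carbon triple bond. The outer carbon of that triple bond is C1, which bears one hydrogen. The three-carbon unit carries no further substituent.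

The reacting atoms are thus five in a chain, C1, C5, C2, O3 and S8, with C1 and S8 at its two ends. In this step C1-S8 forms, a new carbon-sulfur bond, and C2-O3 breaks. C5-C2 rises to a double bond, O3-S8 rises to a double bond, and C1-C5 drops to a double bond. At the saddle point the reacting atoms form a ring of five atoms.

The product is `CC(=O)OCC[S@:8]([CH:1]=[C:5]=[CH2:2])=[O:3]`. What is new in it is an allene, with C5 in the middle, C2 as its methylene end and C1 as the end bonded to sulfur. S8 now bears the doubly bonded O3, C1 and the ester chain, and it is drawn with a defined configuration.

Barriers from the reactant at its lowest located minimum, in electronic energy, in the gas phase, on geometries optimised at B3LYP-D3(BJ)/def2-SVP. The barrier of this step: 22.5 kcal/mol at B3LYP-D3(BJ)/def2-SVP; 17.9 kcal/mol at B3LYP-D3(BJ)/def2-TZVP; the move, -4.6 kcal/mol. Eight of ten of the 65 steps of its class computed alike show a move between -6.0 kcal/mol and -4.3 kcal/mol, with a median of -5.2 kcal/mol: this step lies inside that span. Add the class's median to a barrier at B3LYP-D3(BJ)/def2-SVP: in eight of ten or more of these steps the sum lay within 0.9 kcal/mol of the barrier at B3LYP-D3(BJ)/def2-TZVP; on a next step of the class allow for as much. For this step too the sum came within the allowance: 17.3 kcal/mol, 0.6 kcal/mol from its barrier at B3LYP-D3(BJ)/def2-TZVP; without the median added the miss is 4.6 kcal/mol; this step is itself among the 65 steps counted.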